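In `C[CH2:4][OH:5].FC[CH:1]=[O:6]>>C[CH:4]=[O:5].FC[CH2:1][OH:6]` the bonds to make are H4-C1 and H5-O6, and the bonds to break are H4-C4 and O5-H5. The step drawn here, read from left to right, is an uncatalysed transfer of two hydrogens from an alcohol to a carbonyl group. The alcohol is ethanol, `C[CH2:4][OH:5]`, and the carbonyl partner is fluoroacetaldehyde, `[O:6]=[CH:1]CF`. In ethanol, C4 carries a methyl group, the oxygen O5, the hydrogen H4 and one further hydrogen, and O5 carries H5. In fluoroacetaldehyde, C1 carries a fluoromethyl group and one hydrogen, and it is double-bonded to O6. H4 passes from C4 to C1, and H5 passes from O5 to O6. C4-O5 rises to a double bond, which gives acetaldehyde, `CC=O`. C1-O6 drops to a single bond, which gives `[OH:6][CH2:1]CF`, an alcohol with its fluorine on the carbon next to C1. Nothing was optimised in a solvent model: the gas-phase geometries are kept, and the energy in such a model is computed on them as they are; barriers are told in electronic energy, at B3LYP-D3(BJ)/def2-SVP; barriers are heights above the separated molecules. In the gas phase this step's barrier is 16.6 kcal/mol; in a conductor-like polarizable continuum model of acetonitrile it is 18.8 kcal/mol; that makes a shift of +2.2 kcal/mol. Among the steps counted for the class, 249 in all, the shifts centre on a median of +2.4 kcal/mol, with eight of ten inside +1.7 kcal/mol to +3.0 kcal/mol; this step, itself counted, lies within that span. For a further step that belongs to this class, the barrier in the conductor-like model of acetonitrile is estimated as the one in the gas phase plus 2.4 kcal/mol; that estimate has a margin of 0.7 kcal/mol, the farthest that the span runs from its median; the margin is on the shift alone, not on how true the continuum model is. Taking this step as the case, 16.6 kcal/mol plus 2.4 kcal/mol is 19.0 kcal/mol, and the calculation in the conductor-like model of acetonitrile has 18.8 kcal/mol; the two lie 0.2 kcal/mol apart, inside the margin; with nothing added the gap would be 2.2 kcal/mol. B3LYP-D3(BJ)/def2-SVP puts this step's gas-phase barrier too low: on the same geometries ωB97M-V/def2-TZVP gives 26.0 kcal/mol.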